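`N#Cc1cccc([C@@H:6]([CH3:3])[O:7][CH:4]=[O:5])c1`

H3-O5, H3-C3 and C6-O7 are the bonds that have to be made and broken in `N#Cc1cccc([C@@H:6]([CH3:3])[O:7][CH:4]=[O:5])c1>>N#Cc1cccc([CH:6]=[CH2:3])c1.[O:7]=[CH:4][OH:5]`. The step drawn here, read from left to right, is an ester pyrolysis (syn elimination of an acid from a carboxylic or carbonic ester). The reactant `[CH3:3][C@@H:6]([O:7][CH:4]=[O:5])c1cccc(C#N)c1` is the formate ester of a secondary benzylic alcohol, with O7 as the link between the formyl carbon C4 and the stereocentre C6. C6 also bears the aryl ring, whose cyano group stands meta to it. C3 is a methyl carbon, and H3 is one of its three hydrogens. O5 is the carbonyl oxygen on C4. In the reactant, H3, C3, C6, O7, C4 and O5 stand in an unbroken chain of six atoms, with H3 at one end and O5 at the other. The product side holds two molecules: `[CH2:3]=[CH:6]c1cccc(C#N)c1`, a styrene with the cyano group meta to its vinyl group, and formic acid, `[O:7]=[CH:4][OH:5]`. H3-C3 breaks and H3-O5 forms, which makes O5 the hydroxyl oxygen of the acid. C6-O7 breaks, which parts the ester oxygen from the benzylic carbon and leaves C6 with no stereocentre. C3-C6 rises to a double bond, the vinyl group of the styrene. O7-C4 rises to a double bond, which makes O7 the carbonyl oxygen of formic acid, and C4-O5 drops to a single bond. Both reaction energies are taken between the separate, relaxed molecules of the two sides, the reactant side's energy being taken off the product side's; throughout this class one molecule becomes two; a single level serves throughout, B3LYP-D3(BJ)/def2-SVP in the gas phase, for geometries and harmonic frequencies too. The correction of this step is -2.5 kcal/mol: its reaction energy is 19.2 kcal/mol in electronic energy and 16.7 kcal/mol with zero-point energy. Every vibration keeps some energy even at absolute zero, its zero-point energy; where one molecule splits, some of its vibrations turn into translation and rotation of the two parts, which takes from the product side's zero-point energy. Across all classes, over 8,144 computed steps in which one molecule becomes two (none larger than 24 non-hydrogen atoms), the correction has a median of -3.8 kcal/mol, and four in five lie between -5.0 kcal/mol and -2.4 kcal/mol; so a step of no known class is estimated by its electronic reaction energy less 3.8 kcal/mol, with 1.4 kcal/mol as the margin. Counting this class alone, 226 steps give a median correction of -3.0 kcal/mol, four in five between -3.5 kcal/mol and -2.4 kcal/mol; the step told here stands inside that range. To estimate the reaction energy with zero-point energy of a further step of this class, take 3.0 kcal/mol off its electronic reaction energy and allow 0.6 kcal/mol (how far that range reaches from its median); both margins are on the correction between the two kinds of energy, neither on the level's own error. On this step, by the count of molecules alone, 19.2 kcal/mol less 3.8 kcal/mol gives 15.4 kcal/mol, 1.3 kcal/mol from the computed 16.7 kcal/mol: inside the count's margin of 1.4 kcal/mol. The class's rule, worked likewise: 19.2 kcal/mol less 3.0 kcal/mol gives 16.2 kcal/mol, 0.5 kcal/mol from the computed 16.7 kcal/mol, inside the class's margin of 0.6 kcal/mol; of the two the class's rule lands nearer.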